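All the forecaster could see was a drawing and a list: the structures on each side of the arrow and the bonds that change. It could see no energy, no length and no bond order from the calculation. The reaction as drawn is `CC(=O)Oc1ccc(-[c:3]2[n:9][n:6][n:7](C)[n:2]2)cc1>>CC(=O)Oc1ccc([C:3]#[N+:2][N-:7]C)cc1.[N:9]#[N:6]`.

The step drawn here, read from left to right, is a loss of dinitrogen from a 2,5-disubstituted tetrazole to a nitrile imine.

Start with what the drawing itself gives. The five-membered ring holds C3 and the four nitrogens N2, N7, N6 and N9. C3 carries the benzene ring, whose para position bears the acetoxy group, and N7 carries the methyl group. Two bonds break, C3-N9 and N7-N6. N9 and N6 leave as dinitrogen, and C3, N2 and N7 remain as the open chain of the nitrile imine. C3 and N2 are drawn with a triple bond in the product, as are N9 and N6 in dinitrogen. The product drawing puts a positive formal charge on N2 and a negative one on N7.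

Anyone planning to heat a compound like this one wants to ask three things: how high the barrier stands, how long the two breaking bonds get at the saddle point, and where the transition state lies between the two ends.

The forecaster reasoned that the cost would come from the stabilisation lost by the ring and from the poor stability of the nitrile imine. It expected the strong triple bond of dinitrogen to pay back only part of that cost. It argued that fragmentations of this sort should need vigorous heating, and it judged the height of the barrier from that. The forecaster expected only slight help from the aryl ring with its acetoxy group. The methyl group on N7 should also help a little, it reasoned.

For the geometry, the forecaster expected both breaking bonds to be well stretched at the saddle point and still not gone. It reasoned that C3-N9 should be the longer of the two, since its cleavage would demand more reorganisation. N7-N6 should stay a little shorter, the forecaster guessed. The forecaster pictured the transition state as central between reactant and product. It argued that the ring would by then have given up its stabilisation while the new triple bond would still be forming.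

Now the calculation, beginning with the energy. Energies are given in electronic energy at ωB97M-V/def2-TZVP//B3LYP-D3(BJ)/def2-SVP in the gas phase, unless something else is named, and a barrier is counted from the minimum at the reactant end of the path. The climb out of the tetrazole comes to a barrier in electronic energy above the minimum at the reactant end of the path at ωB97M-V/def2-TZVP//B3LYP-D3(BJ)/def2-SVP in the gas phase that comes to 52.2 kcal/mol. The blind forecast of 40.0 kcal/mol for the barrier in electronic energy above the minimum at the reactant end of the path at ωB97M-V/def2-TZVP//B3LYP-D3(BJ)/def2-SVP in the gas phase came out 12.2 kcal/mol too low. For the step as a whole, the calculation has a reaction energy in electronic energy between the minima at the two ends of the path at ωB97M-V/def2-TZVP//B3LYP-D3(BJ)/def2-SVP in the gas phase that comes to 27.7 kcal/mol.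

The top of that climb is a saddle point with a single imaginary frequency of 409i cm-1, and the path runs in one stage.

Next come the two breaking bonds, one at a time. The ring bond to carbon has C3-N9 at 1.36 Å at the reactant end of the path and C3-N9 at 1.83 Å at the transition state. The forecast of 2.05 Å for C3-N9 came out 0.22 Å too long. The other breaking bond has N7-N6 at 1.33 Å at the reactant end of the path and N7-N6 at 2.14 Å at the transition state. The forecast of 2.00 Å for N7-N6 came out 0.14 Å too short, which counts as a hit. The guess that C3-N9 would be the longer breaking bond does not hold: N7-N6 is longer at the saddle point. Of the stretching of the two breaking bonds in the imaginary mode, C3-N9 makes up 78%.

Lengths give only part of the story of a bond, and the electron count gives the rest. Here charges are IAO charges and bond orders are Wiberg bond orders in the IAO basis, at B3LYP-D3(BJ)/def2-SVP. The optimised saddle point has a bond order of 0.50 for C3-N9 at the transition state and a bond order of 0.34 for N7-N6. The two bonds of the new triple links carry a bond order of 1.86 for C3-N2 and a bond order of 2.52 for N6-N9.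

The charges on two ring nitrogens come next. N7 carries 0.15 e on N7 at the reactant end of the path and -0.17 e on N7 at the transition state. N9 carries -0.22 e on N9 at the reactant end of the path and -0.07 e on N9 at the transition state.

That leaves the question of where the top of the climb lies. C3-N9 has covered 63% of the way to its product bond order, and N7-N6 has covered 75% of the way to its product bond order. The two breaking bonds have made 69% of their change in bond order on average. The calculation also reports a synchronicity of 0.91 at the transition state. The blind forecast that the transition state would be central does not hold: the saddle point is late.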